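`Clc1ccccc1[C:3]#[N+:1][O-:2].[CH:4]#[CH:9]`

The ring in which the bonds change holds five atoms, C3, N1, O2, C9 and C4, in the reaction `Clc1ccccc1[C:3]#[N+:1][O-:2].[CH:4]#[CH:9]>>Clc1ccccc1-[c:3]1[n:1][o:2][cH:9][cH:4]1`. As drawn, from left to right, this step is a 1,3-dipolar cycloaddition of a nitrile oxide to an alkyne. In `Clc1ccccc1[C:3]#[N+:1][O-:2]` the atoms C3, N1 and O2 form an open chain: C3 carries the aryl ring, with its chlorine on the neighbouring ring carbon, a triple bond joins C3 to N1, N1 bears the formal positive charge, and O2, singly bonded to N1, bears the formal negative charge. In `[CH:4]#[CH:9]` a triple bond joins C4 to C9, and each of these two carbons carries one hydrogen. Two bonds form, C3-C4 and O2-C9, and they join the two ends of the chain to the two ends of the alkyne. The drawn product `Clc1ccccc1-[c:3]1[cH:4][cH:9][o:2][n:1]1` has a ring of five atoms and carries no formal charge. In that ring N1 stands between C3 and O2, C9 stands between O2 and C4, the aryl group stays on C3, and C4 and C9 each keep their hydrogen. C3-N1 and C4-C9 are drawn as triple bonds in the reactants and as ring bonds in the product, while N1-O2 is drawn single on both sides. The drawings leave open how high the path climbs and where on it the transition state stands.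

For the energies, unless the sentence names something else, read every energy as electronic energy at B3LYP-D3(BJ)/def2-SVP in the gas phase and every barrier as measured from the complex of the two partners. For the bonds, by bond order is meant the Wiberg bond order in the IAO basis. Where on the path does the transition state lie? The transition state is reached at 24% of the stretch of the path in which the bonds change. The atom pairs to look at are C3 with C4 and O2 with C9. The point at 25% of the stretch of the path in which the bonds change has an electronic energy at B3LYP-D3(BJ)/def2-SVP in the gas phase of 16.4 kcal/mol above the complex of the two partners, with 2.19 Å for C3-C4 (bond order 0.29), 2.32 Å for O2-C9 (0.22). How high is the barrier? The calculation gives a 16.4 kcal/mol barrier in electronic energy above the complex of the two partners at B3LYP-D3(BJ)/def2-SVP in the gas phase. Beside it stands an 18.9 kcal/mol barrier in electronic energy above the complex of the two partners at ωB97M-V/def2-TZVP//B3LYP-D3(BJ)/def2-SVP in the gas phase. How far have the two forming bonds come at the transition state? At the transition state the two forming bonds stand, on average, at 20% of their change in bond order; under 40% counts as early and over 60% as late, so it is early; the per cent of the stretch measures something else, the place on the way. Along the path the bonds change in one stage. Then C3-C4 and O2-C9 are the bonds to look at again. The point at 97% of the stretch of the path in which the bonds change has an electronic energy at B3LYP-D3(BJ)/def2-SVP in the gas phase of 64.5 kcal/mol below the complex of the two partners, with 1.48 Å for C3-C4 (bond order 1.17), 1.48 Å for O2-C9 (1.06). The point at 97% of that stretch is not the path's end: its energy stands 8.5 kcal/mol above the minimum at the product end of the path. The whole path carries a -73.0 kcal/mol reaction energy in electronic energy between the minima at the two ends of the path at B3LYP-D3(BJ)/def2-SVP in the gas phase.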